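`CCO/[C:1](=[C:4](\C)[N-:5][N+:10]#[C:6]C)[CH3:7]`

Which carbon ends up holding H7, and at the saddle point does that hydrogen sit closer to the carbon it left or the carbon it is heading for?

The step as drawn: `CCO/[C:1](=[C:4](\C)[N-:5][N+:10]#[C:6]C)[CH3:7]>>CCO[C:1](/[C:4](C)=[N:5]\[N:10]=[CH:6]\C)=[CH2:7]`.

As drawn, from left to right, this step is a [1,6] shift of hydrogen from a methyl group, cis to the dipole on the far carbon of the vinyl group, to the nitrile carbon of an N-vinyl nitrile imine, giving an azine. This shift is one of two rival steps of this nitrile imine, and this calculation does not show it to beat the other, ring closure to a 4H-pyrazole.

Reading the left side along the chain: C7 is the methyl carbon on C1, and C1 also carries the ethoxy group. C1 is double-bonded to C4, and C4 carries a methyl group and N5. N5 bears the formal negative charge and is joined to N10, which bears the formal positive charge and is triple-bonded to C6. C6 carries the remaining methyl group and has no hydrogen yet.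

Comparing both sides: H7-C6 forms and H7-C7 breaks. C7-C1 rises to a double bond, C4-N5 rises to a double bond, and C1-C4 drops to a single bond. N10-C6 is drawn triple on the left and double on the right, and N10-N5 is drawn single on both sides.

Open points: how long are the two bonds to H7 at the saddle point, how far has each come, and does charge shift with the hydrogen?

Start with the ends of the path. The bond that breaks starts with H7-C7 at 1.11 Å at the reactant end of the path, and the bond that forms finishes with H7-C6 at 1.11 Å at the product end of the path.

Now the saddle point itself. H7-C6 at the transition state, 1.41 Å, is longer than H7-C7, 1.33 Å. The optimised structure has a single imaginary frequency of 1264i cm-1. Of the stretching of the two forming and breaking bonds in the imaginary mode, H7-C6 makes up 51%.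

For how far the bonds have come, one convention: charges are IAO charges and bond orders are Wiberg bond orders in the IAO basis, at B3LYP-D3(BJ)/def2-SVP.

The two bonds to the migrating hydrogen show a bond order of 0.41 for H7-C6 at the transition state and a bond order of 0.52 for H7-C7. H7-C6 stands at 44% of its change in bond order, and H7-C7 stands at 45% of its change in bond order. At the transition state, H7-C7 and H7-C6 are about equally far along.

What about the rest of the chain? Along the carbon side, the calculation has a bond order of 1.25 for C7-C1 at the transition state, a bond order of 1.41 for C1-C4 and a bond order of 1.31 for C4-N5. At the nitrogen end it has a bond order of 1.37 for N10-N5 and a bond order of 1.96 for N10-C6.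

Where does this point lie between the two ends? The two forming and breaking bonds have made 45% of their change in bond order on average, and the transition state is central. The bond pair has a synchronicity of 0.98 at the transition state. The path runs in one stage.

Does the hydrogen carry charge across? H7 shows a charge of 0.13 e on H7 at the reactant end of the path and a charge of 0.13 e on H7 at the transition state. And the two carbons exchanging it? C7 shows a charge of -0.40 e on C7 at the reactant end of the path and a charge of -0.38 e on C7 at the transition state. C6 shows a charge of -0.04 e on C6 at the reactant end of the path and a charge of 0.00 e on C6 at the transition state.

Last open points: how high is the climb, and where does the step end? The level is PBE0-D3(BJ)/def2-SVP//B3LYP-D3(BJ)/def2-SVP in the gas phase, the energies are given in electronic energy and a barrier is counted from the minimum at the reactant end of the path, unless something else is named. The calculation gives a barrier of 15.9 kcal/mol at PBE0-D3(BJ)/def2-SVP//B3LYP-D3(BJ)/def2-SVP in the gas phase, in electronic energy, above the minimum at the reactant end of the path. The step ends with a reaction energy of -24.1 kcal/mol at PBE0-D3(BJ)/def2-SVP//B3LYP-D3(BJ)/def2-SVP in the gas phase, in electronic energy, between the minima at the two ends of the path. On the same geometries the more reliable ωB97M-V/def2-TZVP gives this step a barrier of 20.3 kcal/mol and a reaction energy of -31.9 kcal/mol.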